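Notes to self on this one, reading it cold. The forecaster had the structures, the list of changing bonds and the question, and it had no number from the calculation. The step as drawn: `[CH3:7][C:5](C)(C)[O:4][C:9](=[O:1])N(Cc1ccc2c([n+]([O-])c(c(C)[n+]2[O-])C(=O)Nc2ccccc2)c1)C/C=C/c1ccccc1>>[n+]1([O-])c2cc(ccc2[n+]([O-])c(c1C(=O)Nc1ccccc1)C)CN(C/C=C/c1ccccc1)[C:9]([OH:1])=[O:4].[CH2:7]=[C:5](C)C`

As drawn, the step is a loss of isobutene from a tert-butyl carbamate.

In the reactant, C9 bears the nitrogen, O1 by a double bond and O4 by a single bond. O4 sits on the tertiary carbon C5, and C7 is one of the three methyl carbons on C5, with H7 among its hydrogens. In the products, O1 carries the former H7, and C5 and C7 make up the alkene. O1-H7 forms; O4-C5 and C7-H7 break. C9-O1 turns into a single bond, C9-O4 turns into a double bond and C5-C7 turns into a double bond.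

The forecaster pictured a cyclic elimination in a single step. It reasoned that the tertiary centre C5 would stabilise positive charge well. The forecaster expected O4-C5 heterolysis to run far ahead of the proton transfer. It pictured the saddle point as a tight ion pair. The forecaster concluded that this ion-pair character would show up as a strongly stretched O4-C5. It assumed that the methyl carbon would be a weak acid until the cation had developed. The forecaster expected H7 to be in flight at the saddle point, roughly shared, with C7-H7 lengthened.

For the height, the forecaster thought the nitrogen lone pair would make O1 fairly basic, and that this would give a somewhat lower barrier than for an ordinary ester. It judged that the distant ring system should have little effect. It reasoned that gas-phase pyrolyses of this kind would need high temperatures. The forecaster argued that the cyclic transition state would freeze few rotors. It expected the free energy barrier to be close to the enthalpy barrier.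

Now the calculation. The neural network potential OrbMol v2 gave both geometries and energies. The potential approximates ωB97M-V with def2-TZVPD. Electronic energies were corrected by a small network taught on like steps at the potential's target DFT level. The measure is gas-phase free energy (low modes after Grimme, 1 atm and 298 K), from the path's first minimum.

This step carries a 6.8 kcal/mol reaction energy, from start to end of the path, with the products together as one complex. For the climb itself, the calculation returns a 36.0 kcal/mol barrier. The blind forecast of 37.0 kcal/mol for the barrier turned out 1.0 kcal/mol too high. One starting conformer stands behind the barrier.

On to the geometry. GFN2-xTB provided the bond orders, of Wiberg's kind. The reactant has O4-C5 at 1.47 Å at the path's reactant end, and the saddle point shows an O4-C5 length of 2.16 Å at the saddle point. The guess of 2.40 Å for O4-C5 ended up 0.24 Å too long.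

The same picture carries a bond order of 0.22 for O4-C5. Around C9 and C5, the optimised structure shows a bond order of 1.34 for C9-O1, a bond order of 1.40 for C9-O4 and a bond order of 1.35 for C5-C7. For the two bonds to H7, the saddle point has a bond order of 0.28 for O1-H7 and a bond order of 0.54 for C7-H7.

The new bond to oxygen comes next: the saddle point has an O1-H7 separation of 1.40 Å at the saddle, and the product has O1-H7 of length 0.98 Å at the end of the path. For the carbon side of the hydrogen, the reactant has C7-H7 of length 1.09 Å at the path's start, and the saddle point has a C7-H7 separation of 1.25 Å at the transition state. The guess of 1.27 Å for C7-H7 turned out 0.02 Å too long. Thermal terms come from the potential without the correction.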